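The forecaster thought of the triple bond before anything else: a plain one, with no carbonyl group beside it. I write the step out now: `CC[CH:5]=[N+:3]=[N-:8].COC[C:2]#[C:1]C>>CC[C@H:5]1[N:3]=[N:8][C:1](C)=[C:2]1COC`. The step drawn here, read from left to right, is a 1,3-dipolar cycloaddition of a diazo compound to an alkyne. Partner A is `CC[CH:5]=[N+:3]=[N-:8]`, which bears N3, C5 and N8, and partner B is `C[C:1]#[C:2]COC`, which bears C1 and C2.

I read the drawing atom by atom. N3 sits between C5 and N8. C5 carries an ethyl group and a hydrogen. C1 carries a methyl group. C2 carries the methoxymethyl group. C5-C2 forms, N8-C1 forms, and a ring of five atoms closes. That ring holds C5, N3, N8, C1 and C2. C5-N3 drops to a single bond. The triple bond C2-C1 is drawn double in the product. N3-N8 is drawn double on both sides. C1 keeps its methyl group, and C2 keeps the methoxymethyl group. C5 is a stereocentre in the product. I commit to that reading and stop there.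

Now I retell the reasoning, step by step. The forecaster reasoned that partner B had nothing to activate it. It expected a fairly large orbital gap between the partners, and it expected a barrier on the higher side. It reasoned that bringing two molecules together would cost free energy on top.

Then come the bonds. The forecaster thought the methoxymethyl group would make C2 slightly more electrophilic. The forecaster argued that the carbon end of a diazo compound should lead in bond formation. It expected C5-C2 to be the shorter forming bond at the transition state and N8-C1 to be the longer one. It pictured a moderate imbalance between them, nothing extreme.

One question would remain, the position of the transition state. The forecaster reasoned that the step should be strongly exergonic. It concluded that both forming bonds should still be long at the transition state, and it judged that transition state early.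

I keep these items in front of me and add nothing of my own. I move to the calculation and take them in turn.

I begin with the height of the climb. Here the level is ωB97M-V/def2-TZVP//B3LYP-D3(BJ)/def2-SVP in the gas phase, energies are told in free energy (low modes after Grimme, 1 atm) and a barrier is measured from the separated molecules, save where something else is named. I want more than one functional here. On the geometries optimised at B3LYP-D3(BJ)/def2-SVP, the saddle point's and those of the minima on both sides, the barrier in free energy (low modes after Grimme, 1 atm) above the separated molecules in the gas phase comes to 25.9 kcal/mol at B3LYP-D3(BJ)/def2-SVP, 24.4 kcal/mol at B3LYP-D3(BJ)/6-31G(d), 30.8 kcal/mol at M06-2X/def2-TZVP, 25.5 kcal/mol at PBE0-D3(BJ)/def2-SVP and 29.2 kcal/mol at ωB97M-V/def2-TZVP. The blind forecast of 27.0 kcal/mol for the barrier in free energy (low modes after Grimme, 1 atm) above the separated molecules at ωB97M-V/def2-TZVP//B3LYP-D3(BJ)/def2-SVP in the gas phase lies 2.2 kcal/mol under the calculated value.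

That item is closed. Next I look across the whole step, from one side to the other. The calculation has a reaction energy of -41.1 kcal/mol in free energy (low modes after Grimme, 1 atm) between the separate, relaxed molecules of the two sides at ωB97M-V/def2-TZVP//B3LYP-D3(BJ)/def2-SVP in the gas phase.

What does it take to bring the partners into shape for the saddle point? The electronic distortion energy of partner A at B3LYP-D3(BJ)/def2-SVP in the gas phase, 16.2 kcal/mol, is larger than that of partner B, 9.8 kcal/mol. Against that distortion stands an electronic interaction energy of -15.0 kcal/mol between the two distorted partners at the transition state at B3LYP-D3(BJ)/def2-SVP in the gas phase.

Now the frontier orbitals, taken in both directions. The gap from the HOMO of partner A to the LUMO of partner B at B3LYP-D3(BJ)/def2-SVP, 6.5 eV, is larger than the gap from the HOMO of partner B to the LUMO of partner A at B3LYP-D3(BJ)/def2-SVP, 5.8 eV.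

I turn to the shape of the path. The path has a single stage.

Now the saddle point itself, one forming bond at a time. The optimised structure has C5-C2 measuring 2.28 Å at the transition state. The forecast of 2.28 Å for C5-C2 is exactly the calculated value and counts as a hit. The other new contact is N8-C1 measuring 2.32 Å. The forecast of 2.48 Å for N8-C1 is 0.16 Å longer than the calculated value. Beside these I set the finished ring, with C5-C2 measuring 1.50 Å at the product end of the path and N8-C1 measuring 1.44 Å.

Lengths are one gauge and bond orders another. The bond orders are of Wiberg's kind, in the IAO basis and the charges are IAO charges, at B3LYP-D3(BJ)/def2-SVP. The new contacts show a C5-C2 bond order of 0.28 at the transition state and an N8-C1 bond order of 0.24. The bonds already present come with a C5-N3 bond order of 1.31, a C2-C1 bond order of 2.49 and an N3-N8 bond order of 2.27.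

Charge moves as well. Partner A has given up 0.09 e of charge at the transition state, and partner B has taken up 0.09 e of charge at the transition state.

How far along is the step at this point? C5-C2 has made 28% of its change in bond order at the transition state, and N8-C1 has made 23% of its change in bond order. The two forming bonds have made 25% of their change in bond order on average. The blind forecast that the transition state would be early holds: the transition state is early.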